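At the reactant end of the path stands `CNc1cc[nH]n1`, a five-membered ring with two adjacent nitrogen atoms and a methylamino group on the ring carbon next to the unprotonated nitrogen. With labels on the reacting atoms it is written `CNc1n[nH:3][cH:5][cH:9]1`. N3 is the ring nitrogen that already carries a hydrogen. C5 is its ring neighbour and carries H5. C9 is the next ring carbon along. The product, `CNC1=N[NH2+:3][C-:5]=[CH:9]1`, keeps the ring and the methylamino group untouched as drawn, but the former H5 now sits on N3, which bears two hydrogens and a formal positive charge, while C5 is left bare with a formal negative charge.

The drawn structures therefore demand two events. C5-H5 breaks, and N3-H5 forms. N3 and C5 are directly bonded, so the migrating hydrogen passes between neighbours, and the reacting atoms N3, C5 and H5 form a ring of three atoms at the transition state.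

Several matters are open at this stage. How is the hydrogen placed between its two partners along the way? Where on the path does the transition state lie? How high is the barrier of such a shift between adjacent ring atoms? Does the path show any stage of its own between the two ends?

Two conventions are needed for what follows. On the electronic descriptors, the bond orders are of Wiberg's kind, in the IAO basis and the charges are IAO charges. On the energetics, energies are given in electronic energy at B3LYP-D3(BJ)/def2-SVP in the gas phase, unless something else is named, and a barrier is counted from the minimum at the reactant end of the path.

The place to look near the start of the stretch is H5 and its distances to C5 and to N3. The calculation gives that at 6% of the stretch of the path in which the bonds change the electronic energy at B3LYP-D3(BJ)/def2-SVP in the gas phase is 50.9 kcal/mol above the minimum at the reactant end of the path, with N3-H5 at 1.66 Å (bond order 0.05), C5-H5 at 1.15 Å (0.88).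

On the question of stages, the calculation indicates that the path runs in one stage. What remains to be followed is the same pair of distances, now where each bond passes the midpoint of its own change. For the bond being made, N3-H5 reaches half of its change at 52% of the stretch of the path in which the bonds change. For the bond being given up, C5-H5 reaches half of its change at 48% of that stretch.

The next thing to inspect is the top of the profile and the position of H5 within the three-membered arrangement there. According to the calculation, at 56% of the stretch of the path in which the bonds change the electronic energy at B3LYP-D3(BJ)/def2-SVP in the gas phase is 85.0 kcal/mol above the minimum at the reactant end of the path, with N3-H5 at 1.21 Å (bond order 0.48), C5-H5 at 1.40 Å (0.37). As to its place on the reaction coordinate, judged by how far the bond changes have come, the transition state is central.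

The remaining question is the height of the climb. The calculation gives an 85.0 kcal/mol barrier in electronic energy above the minimum at the reactant end of the path at B3LYP-D3(BJ)/def2-SVP in the gas phase. On the same geometries, the second treatment gives an 82.5 kcal/mol barrier in electronic energy above the minimum at the reactant end of the path at ωB97M-V/def2-TZVP//B3LYP-D3(BJ)/def2-SVP in the gas phase.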